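`C[C:3](C)=[S+:1][O-:6].O=[N+]([O-])c1ccc([C:2]#[CH:9])cc1>>C[C:3]1(C)[S:1][O:6][C:2](c2ccc([N+](=O)[O-])cc2)=[CH:9]1`

`C[C:3](C)=[S+:1][O-:6].c1ccc([C:2]#[CH:9])nc1>>C[C:3]1(C)[S:1][O:6][C:2](c2ccccn2)=[CH:9]1`

As drawn, from left to right, either reaction is a 1,3-dipolar cycloaddition of a sulfine (a thiocarbonyl oxide) to an alkyne.

The single change between the two structures is the aryl group on C2. In the 4-nitrophenyl member, C2 carries a benzene ring with a nitro group at the para position. In the 2-pyridyl member, C2 carries a pyridine ring, joined through the ring carbon next to the ring nitrogen. C2 is itself a reacting atom, so the changed group stands directly on an atom that gains a bond, and the nitro group and the ring nitrogen lie further off within that group. The rest of the drawing is common to both members. In the sulfine, C3 bears two methyl groups and is double-bonded to S1, which carries a formal positive charge; S1 is also bonded to O6, which carries a formal negative charge. The alkyne is terminal: C2 is triple-bonded to C9, and C9 bears a hydrogen. Two bonds form, C3-C9 and O6-C2. As drawn, no pair of bonded atoms comes apart: C3-S1 drops to a single bond, and C9-C2 drops to a double bond. Each product is a neutral five-membered ring running through C3, S1, O6, C2 and C9, with the gem-dimethyl carbon C3 bonded to sulfur and the aryl group still on C2.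

The two barriers have one kind of zero: the separated molecules; the kind of energy and the level stay the same throughout: electronic energy, at B3LYP-D3(BJ)/def2-SVP; a gap is called only where it is larger than 1.0 kcal/mol; no structure is optimised anew in the solvent model: the geometries are the gas-phase ones. The barriers in the gas phase are 11.9 kcal/mol for the 4-nitrophenyl member and 12.7 kcal/mol for the 2-pyridyl member: 0.8 kcal/mol apart, and so too close to call. The 4-nitrophenyl member's barrier stands at 13.4 kcal/mol and the 2-pyridyl member's at 14.8 kcal/mol in a conductor-like polarizable continuum model of acetonitrile: the 4-nitrophenyl member has the lower one, by 1.4 kcal/mol. The 4-nitrophenyl member's barrier moves by +1.5 kcal/mol from the gas phase to the conductor-like model of acetonitrile, the 2-pyridyl member's by +2.1 kcal/mol; the gap between the two, counted as the 2-pyridyl member's barrier less the 4-nitrophenyl member's, changes from +0.8 kcal/mol to +1.4 kcal/mol, by 0.6 kcal/mol. Taking the counted pairs of the class together, 562 pairs of 457 reactions, the median size of a barrier's move is 3.0 kcal/mol, that of a gap's move 0.4 kcal/mol; 1.0 kcal/mol or less holds for eight of ten gaps; 276 of the pairs have a gap that is called in the gas phase: in the conductor-like model of acetonitrile the order is kept in 221 of these, turned round in 1 and too close to call in 54; this pair is among those counted. As for a further pair of this class, carry the gap over from the gas phase to the conductor-like model of acetonitrile unchanged and allow 1.0 kcal/mol, which covers eight cases of ten; a barrier by itself moves by 3.0 kcal/mol in the median, at least twice as far as a gap (0.4 kcal/mol); none of these numbers says how accurate the continuum model is. This pair's gap moves by 0.6 kcal/mol, within the 1.0 kcal/mol that eight of ten keep; and an order that cannot be called in the gas phase is called in the conductor-like model of acetonitrile: the lower barrier is the 4-nitrophenyl member's.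

How often such an estimate holds was counted on some computed cases of the class; for further cases it may hold less often.

Outside that comparison, on the same geometries, the more reliable ωB97M-V/def2-TZVP gives gas-phase barriers of 22.8 kcal/mol for the 4-nitrophenyl member and 23.0 kcal/mol for the 2-pyridyl member.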